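`CO[C:6](C)=[C:5]=O.COC(OC)[CH:3]=[O:8]`

Which bonds have to be made and broken among C3, O8, C5 and C6 in `CO[C:6](C)=[C:5]=O.COC(OC)[CH:3]=[O:8]>>COC(OC)[C@@H:3]1[C@@:6](C)(OC)[C:5](=O)[O:8]1`?

As drawn, from left to right, this step is a [2+2] cycloaddition of a ketene with a carbonyl compound to a beta-lactone.

What is the ketene partner? Its backbone is a chain of three atoms joined by two double bonds: C6, C5 and an oxygen. C5 stands in the middle of that chain, doubly bonded to C6 on one side and to the oxygen on the other, and it bears nothing else. C6 bears a methoxy group and a methyl group and has no hydrogen.

What is the carbonyl partner? It is an aldehyde. C3 is the carbonyl carbon, doubly bonded to O8. C3 also bears one hydrogen and a carbon that holds two methoxy groups and a hydrogen of its own.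

Which bonds are made? Two bonds form, and each joins one molecule to the other. C6-C3 is a new carbon-carbon bond, from the ketene carbon with the methyl and methoxy groups to the aldehyde carbon. C5-O8 is a new carbon-oxygen bond, from the middle carbon of the ketene to the aldehyde oxygen.

Which bonds are broken? None breaks in the drawn structures. C6-C5 drops to a single bond, and C3-O8 drops to a single bond. The double bond from C5 to its own oxygen stands on both sides of the arrow. The methyl group, the methoxy group on C6 and the two methoxy groups beside C3 keep their bonds as drawn.

What is new in the product? It holds every atom of both molecules and has one four-membered ring of C3, C6, C5 and O8. C5 is now the ring's carbonyl carbon, C6 now bears four groups with no hydrogen among them, and the drawn product specifies C3 and C6 as stereocentres.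

Both barriers count from the separated molecules, at B3LYP-D3(BJ)/def2-SVP, with geometries and harmonic frequencies of that level, as ideal gases at 298.15 K and 1 atm each; in this class two molecules meet at the saddle point. The Gibbs free energy of activation is the electronic barrier plus the changes in zero-point energy and thermal enthalpy, plus the entropy term, which is minus the temperature times the change in entropy. A correction of +15.3 kcal/mol leads from 10.2 kcal/mol in electronic energy to 25.5 kcal/mol in free energy. Two molecules become one unit at the saddle point, so free motion turns into vibration: the entropy term alone comes to +14.3 kcal/mol. Four in five of 380 counted reactions of the class show a correction from +13.6 kcal/mol to +15.1 kcal/mol, median +14.2 kcal/mol; here it lies over that range. For a further reaction of the class: its electronic barrier plus 14.2 kcal/mol, margin 0.9 kcal/mol: enough in at least four of five counted reactions. Here: 10.2 kcal/mol plus 14.2 kcal/mol makes 24.4 kcal/mol, against 25.5 kcal/mol computed: 1.1 kcal/mol apart, outside the margin.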